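Let us start with the bonds that have to be made and broken in `C/[N:8]=[N+:1](\C)[N-:2]C1CC1.FC(F)[C:3]#[CH:4]>>C[N:8]1[N:1](C)[N:2](C2CC2)[C:3](C(F)F)=[CH:4]1`. Two bonds form, N8-C4 and N2-C3. And what breaks? No pair of atoms joined on the left stands apart on the right, yet N8-N1 drops to a single bond and C4-C3 drops to a double bond.

Now read the left side with me. You have a chain of three nitrogens. N8 carries a methyl group and is joined by a double bond to N1, which carries a second methyl group and the formal positive charge. N1 is joined by a single bond to N2, which carries the formal negative charge and a cyclopropyl group. The other partner is a terminal alkyne: C4 bears its hydrogen, and C3 bears the difluoromethyl group.

Which atoms of the chain take up the alkyne? Its two ends, N8 and N2. And which carbon goes to which end? The drawn product tells you: N2 is bonded to C3, and N8 is bonded to C4. So the cyclopropyl group and the difluoromethyl group stand on neighbouring ring atoms, and the methyl group on N8 stands next to the hydrogen on C4.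

What do you have on the right side? A ring of five atoms, N8, N1, N2, C3 and C4, with a double bond between C3 and C4. No formal charge is drawn there: each nitrogen has three single bonds. The N1-N2 bond is drawn single on both sides. The cyclopropane ring of three carbons stays as drawn, and so does the difluoromethyl group. All of this belongs to the same step, with one saddle point between the two sides. How high is that saddle point?

Energies are electronic, at B3LYP-D3(BJ)/def2-SVP; the barrier is counted from the complex of the two partners; each number in a solvent rests on single points at the gas-phase geometries and is set against the gas phase; 0.5 kcal/mol or less counts as about the same. For this ring closure the calculation arrives at a barrier of 16.5 kcal/mol in the gas phase. At the saddle point the reacting atoms N8, N1, N2, C3 and C4 form a ring of five atoms. Acetonitrile raises the barrier by 0.3 kcal/mol in the conductor-like model and raises it by 0.1 kcal/mol in SMD: both count as about the same as in the gas phase. Toluene raises the barrier by 0.2 kcal/mol in the conductor-like model and lowers it by 0.1 kcal/mol in SMD: both count as about the same as in the gas phase. The new N2-C3 bond links the carbon bearing the difluoromethyl group to the nitrogen bearing the cyclopropyl group. Acetonitrile and toluene leave the barrier about where the other does, 0.1 kcal/mol apart, both in the conductor-like model. The charges are IAO charges. The labelled atoms are N8, N1 and N2 of the nitrogen chain and C3 and C4 of the alkyne: N8-C4 and N2-C3 form, N8-N1 drops to a single bond and C4-C3 drops to a double bond. At the transition state the labelled atoms bear 0.21 e less charge, signs aside, than at the reactant end of the path. In every 100 steps computed alike whose labelled atoms bear over 0.10 e less charge, signs aside, at the transition state, acetonitrile in the conductor-like model lowers the barrier in 31, raises it in 34 and leaves it about the same in 35: this step belongs to the 35 with about the same barrier; in SMD acetonitrile leaves this step's barrier about the same.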